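Notes to self on a ring closure with two possible outcomes. Start with the drawn partners. `CC(=O)OC[C:9]1=[CH:5]CCC1` is a cyclopentene with its double bond between C9 and C5. C9 has no hydrogen: it bears the acetoxymethyl arm and is joined to a ring methylene. C5 bears one hydrogen and is joined to the ring methylene on the other side. Three methylene groups complete the five-membered ring. In the arm, a methylene links C9 to the oxygen of an acetate ester, so the ester group stands one carbon away from C9. The other partner, `[N-:4]=[N+:6]=[O:1]`, is nitrous oxide: a chain of three atoms with N4 at one end, N6 in the middle and O1 at the other end. N6 carries the formal positive charge and N4 the formal negative charge.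

The two ends of that chain have to land on C5 and C9, and there are two ways to pair them. The path named acetoxymethyl-bearing carbon at nitrogen makes O1-C5 and N4-C9, and its drawn reaction is `[N-:4]=[N+:6]=[O:1].CC(=O)OC[C:9]1=[CH:5]CCC1>>CC(=O)OC[C@:9]12CCC[C@H:5]1[O:1][N:6]=[N:4]2`. The path named acetoxymethyl-bearing carbon at oxygen makes O1-C9 and N4-C5 and gives `CC(=O)OC[C@:9]12CCC[C@H:5]1[N:4]=[N:6][O:1]2`. In each case two bonds form, C5-C9 drops to a single bond and O1-N6 drops to a single bond. Each product is a bicycle in which the carbocycle shares C5-C9 with a new five-membered ring holding O1, N6 and N4.

The forecaster reasoned that the filled orbital of the alkene would meet the empty orbital of nitrous oxide. C5 was expected to hold the larger share of that filled orbital and to lead the attack. The forecaster thought that N4 would receive it as the end best able to take up electron density. The forecaster argued that positive character would then build on C9 as the tertiary carbon beside the acetoxymethyl arm, and that O1 would close onto it. It reasoned that the oxygen end would be the smaller one to bring to C9. The opposite pairing was expected to be the poorer match, with N4 on C9 and the electron deficiency on C5. The forecaster expected that the path with the acetoxymethyl-bearing carbon at oxygen would have the lower barrier.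

What follows is electronic energy at ωB97M-V/def2-TZVP on geometries from B3LYP-D3(BJ)/def2-SVP in the gas phase wherever nothing else is named, with each barrier counted from the separated molecules. As to the barriers on the two paths, the blind forecast that the acetoxymethyl-bearing carbon at oxygen path would have the lower barrier does not hold: the barrier in electronic energy above the separated molecules at ωB97M-V/def2-TZVP//B3LYP-D3(BJ)/def2-SVP in the gas phase on the acetoxymethyl-bearing carbon at nitrogen path, 25.5 kcal/mol, and that on the acetoxymethyl-bearing carbon at oxygen path, 25.5 kcal/mol, are about the same. Written as a gap, the barrier in electronic energy above the separated molecules at ωB97M-V/def2-TZVP//B3LYP-D3(BJ)/def2-SVP in the gas phase of the acetoxymethyl-bearing carbon at oxygen path and that of the acetoxymethyl-bearing carbon at nitrogen path lie 0.0 kcal/mol apart, which counts as about the same. The acetoxymethyl-bearing carbon at nitrogen path and the acetoxymethyl-bearing carbon at oxygen path lie too close to name a winner.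

Turning to the two ring products, the reaction energy in electronic energy between the separate, relaxed molecules of the two sides at ωB97M-V/def2-TZVP//B3LYP-D3(BJ)/def2-SVP in the gas phase on the acetoxymethyl-bearing carbon at nitrogen path, -16.5 kcal/mol, and that on the acetoxymethyl-bearing carbon at oxygen path, -17.3 kcal/mol, are about the same.

Now the transition states themselves, each with the reacting atoms in a ring of five. Bond orders are Wiberg bond orders in the IAO basis and charges are IAO charges, at B3LYP-D3(BJ)/def2-SVP. The transition state is early in both paths. The two paths are about the same in the mean share of their change in bond order that the two forming bonds have made, the charge on O1 and the charge on N4, all at the transition state. The two paths part ways on synchronicity: the synchronicity at the transition state of the acetoxymethyl-bearing carbon at oxygen path, 0.83, is smaller than that at the transition state of the acetoxymethyl-bearing carbon at nitrogen path, 0.90.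

That leaves the two alkene carbons. The calculation has a charge of -0.06 e on C5 at the transition state of the acetoxymethyl-bearing carbon at nitrogen path and a charge of 0.00 e on C9. The other path carries a charge of -0.12 e on C5 at the transition state of the acetoxymethyl-bearing carbon at oxygen path and a charge of 0.06 e on C9.

For comparison, the barrier in electronic energy above the separated molecules at B3LYP-D3(BJ)/def2-SVP in the gas phase on the acetoxymethyl-bearing carbon at nitrogen path, 19.6 kcal/mol, and that on the acetoxymethyl-bearing carbon at oxygen path, 19.5 kcal/mol, are about the same.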